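Bonds to sort out in `C=[C:9](C)[NH:8][CH:6](N)[NH2:3]>>[H]/[N:8]=[CH:6]/N.C=[C:9](C)[NH2:3]`: C9-N3 has to form, N8-C9 and C6-N3 have to break, and C6-N8 has to rise to a double bond. The steps of one class all share one pattern of changing bonds between the same elements; in this step a carbon-nitrogen bond forms, two carbon-nitrogen bonds break and a carbon-nitrogen single bond becomes a double bond; the members are steps that start from one molecule, taken from a public data set and computed anew. The sorting looks at the changing bonds and at which of them share an atom, at nothing beyond in the molecule; the members hold up to 10 non-hydrogen atoms.

Start with the reactant, `C=[C:9](C)[NH:8][CH:6](N)[NH2:3]`: one open-chain molecule with seven non-hydrogen atoms, four carbons and three nitrogens, and no formal charge anywhere. C6 is the hub: it bears one hydrogen and three nitrogens, namely N3, N8 and a second amino group that carries no label. N3 is a primary amino group with its two hydrogens. N8 bears one hydrogen and bridges C6 and C9. C9 is the inner alkene carbon of an isopropenyl group: it bears a methyl group and a methylene end, the methylene end by the double bond. At the saddle point the reacting atoms C9, N8, C6 and N3 form a ring of four atoms. Two neutral molecules come out. One is formamidine, `[H]/[N:8]=[CH:6]/N`, with three non-hydrogen atoms; new in it is the double bond between C6 and N8. The other is the enamine `C=[C:9](C)[NH2:3]`, with four non-hydrogen atoms; new in it is the bond from C9 to N3, and C9 now bears the primary amino group, the methyl group and the methylene end.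

Barriers from the minimum at the reactant end of the path, in electronic energy, in the gas phase, on geometries optimised at B3LYP-D3(BJ)/def2-SVP. At M06-2X/def2-TZVP this step's barrier is 68.6 kcal/mol, at ωB97M-V/def2-TZVP 67.1 kcal/mol: a move by -1.5 kcal/mol. The 162 steps of its class computed alike show -1.2 kcal/mol in the median for that change, eight of ten between -1.9 kcal/mol and -0.5 kcal/mol: this step lies inside that span. The rule to carry over to a next step of this class computed alike: barrier at M06-2X/def2-TZVP plus the class's median gives the barrier at ωB97M-V/def2-TZVP, within 0.7 kcal/mol for eight of ten or more of the steps counted. This step's own barriers, 68.6 kcal/mol at M06-2X/def2-TZVP and 67.1 kcal/mol at ωB97M-V/def2-TZVP, differ by 1.5 kcal/mol; the sum with the median, 67.4 kcal/mol, is 0.3 kcal/mol off, within the allowance. The 162 steps counted include this step.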